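What would strike somebody first on seeing these structures? We write them up on the board: `C[c:2]1[n:6][n:4][n:5](-c2ccc(OC(F)(F)F)cc2)[n:1]1>>C[C:2]#[N+:1][N-:5]c1ccc(OC(F)(F)F)cc1.[N:6]#[N:4]`. As drawn, from left to right, this step is a loss of dinitrogen from a 2,5-disubstituted tetrazole to a nitrile imine.

Let us read the drawing slowly before anything else. The ring has five atoms, one carbon and four nitrogens. Walking around it we meet C2, N6, N4, N5 and N1. C2 carries the methyl group. N5 carries the aryl ring, and that ring has the trifluoromethoxy group at its para position. Two ring bonds break, C2-N6 and N5-N4. N4 and N6 leave as dinitrogen, so the drawn product keeps the chain of C2, N1 and N5. In that chain the drawing puts a triple bond between C2 and N1, a formal positive charge on N1 and a formal negative charge on N5.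

Now we take the forecaster's seat, with nothing but these drawings in front of us. The forecaster reasoned that giving up the stabilization of the tetrazole ring would be the main cost. It argued that the very strong triple bond of the leaving dinitrogen would be the main driving force. The forecaster weighed these two and guessed a figure for the barrier from them. For the geometry the forecaster expected the two breaking bonds to stretch unevenly. It reasoned that C2-N6 would lie at the stronger conjugated end of the ring and that its cleavage would build up the triple-bond character of the product. It expected C2-N6 to stretch the more of the two. The forecaster expected N5-N4 to stretch somewhat less because nitrogen-nitrogen single bonds in this ring would be weak and the ring could distort before full cleavage. It pictured both bonds stretched and the dinitrogen fragment still unfinished at the saddle point. It concluded that the transition state should sit in the middle of the path.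

Now we let the calculation speak, and we begin with distances. We start at the carbon end of the ring, where the calculation has C2-N6 measuring 1.36 Å at the reactant end of the path and C2-N6 measuring 1.78 Å at the transition state. The forecast of 2.05 Å for C2-N6 was 0.27 Å too long.

We move across the ring to the nitrogen bearing the aryl group, where the optimised structures have N5-N4 measuring 1.33 Å at the reactant end of the path and N5-N4 measuring 2.19 Å at the transition state. The forecast of 1.90 Å for N5-N4 was 0.29 Å too short.

Distances alone leave us short of a picture of the bonding, so we bring in a second measure. By bond order is meant the Wiberg bond order in the IAO basis, by charge the IAO charge, at B3LYP-D3(BJ)/def2-SVP. What remains of the two breaking bonds? We find C2-N6 with a bond order of 0.54 at the transition state and N5-N4 with a bond order of 0.31. We turn to the bonds that the drawing makes triple, with C2-N1 with a bond order of 1.91 and N4-N6 with a bond order of 2.52.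

Let us also write the charges on the board, atom by atom. The nitrogen bearing the aryl group carries 0.15 e on N5 at the reactant end of the path and then -0.18 e on N5 at the transition state. The ring carbon carries 0.19 e on C2 at the reactant end of the path and then 0.13 e on C2 at the transition state. For the leaving pair we read -0.10 e on N4 at the reactant end of the path and then -0.03 e on N4 at the transition state. Beside these stand -0.21 e on N6 at the reactant end of the path and then -0.05 e on N6 at the transition state.

How far has each breaking bond come? C2-N6 stands at 60% of its change in bond order, and N5-N4 stands at 76% of its change in bond order. The two breaking bonds have made 68% of their change in bond order on average. Beside that figure we note a synchronicity of 0.88 at the transition state. The blind forecast that the transition state would be central does not hold: the saddle point is late. The path runs in one stage, and along the path N5-N4 changes before C2-N6.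

We come to the energies. Energies are given in electronic energy at M06-2X/def2-TZVP//B3LYP-D3(BJ)/def2-SVP in the gas phase, unless something else is named, and a barrier is counted from the minimum at the reactant end of the path. The overall balance of the step comes out as a reaction energy of 15.2 kcal/mol in electronic energy between the minima at the two ends of the path at M06-2X/def2-TZVP//B3LYP-D3(BJ)/def2-SVP in the gas phase.

How much does a surrounding medium matter for the climb? Going from the gas phase to the SMD (solvation model based on density) continuum model of toluene at B3LYP-D3(BJ)/def2-SVP, in electronic energy, raises the barrier, counted from the minimum at the reactant end of the path, by 1.2 kcal/mol. Going from the gas phase to the SMD (solvation model based on density) continuum model of acetonitrile at B3LYP-D3(BJ)/def2-SVP, in electronic energy, raises the barrier, counted from the minimum at the reactant end of the path, by 1.6 kcal/mol.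

That leaves the height of the climb itself, and we write it out across the functionals. Keeping the structures of the saddle point and of the minima on both sides as B3LYP-D3(BJ)/def2-SVP gave them, the barrier in electronic energy above the minimum at the reactant end of the path in the gas phase is 38.3 kcal/mol at B3LYP-D3(BJ)/def2-SVP, 37.7 kcal/mol at B3LYP-D3(BJ)/6-31G(d), 46.8 kcal/mol at M06-2X/6-31G(d), 48.8 kcal/mol at ωB97X-D/def2-SVP and 44.5 kcal/mol at M06-2X/def2-TZVP. The blind forecast of 40.0 kcal/mol for the barrier in electronic energy above the minimum at the reactant end of the path at M06-2X/def2-TZVP//B3LYP-D3(BJ)/def2-SVP in the gas phase was 4.5 kcal/mol too low.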